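The case under discussion is drawn as `CC[C@@H:1]1[C:3](=O)[CH:8]=[C:6]1c1ccccc1>>CC/[CH:1]=[C:6](\c1ccccc1)[CH:8]=[C:3]=O`. What the drawing offers at once is the set of groups on and next to the reacting atoms. C1 carries an ethyl group and one hydrogen, and it is bonded to C3 and to C6. C3 is a carbonyl carbon, with its oxygen doubly bonded and with C1 and C8 as its carbon neighbours. C8 carries one hydrogen and stands between C3 and C6. C6 carries the phenyl group, attached directly through a ring carbon. The reactant contains a four-membered ring of carbon atoms, and the carbonyl group is part of that ring.

On the right of the drawing the labelled atoms form an open chain in the sequence C1, C6, C8, C3, with the oxygen still on C3. The ethyl group stays on C1 and the phenyl group stays on C6. The hydrogen on C8 and the hydrogen on C1 also stay where they are. C3-C1 is the bond that breaks. C6-C1 rises to a double bond, C3-C8 rises to a double bond, and C8-C6 drops to a single bond. C3 then holds two double bonds, one to C8 and one to oxygen.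

The step drawn here, read from left to right, is an electrocyclic ring opening of a cyclobutenone to a vinylketene.

The drawing leaves the energies and the distances along the path open. Read every energy as electronic energy at B3LYP-D3(BJ)/def2-SVP in the gas phase unless the sentence names something else, and every barrier as measured from the minimum at the reactant end of the path. Bond orders are Wiberg bond orders in the IAO basis. Along the path the bonds change in one stage.

The bond to look at along the path is C3-C1. 2% of the way along the stretch of the path in which the bonds change the electronic energy at B3LYP-D3(BJ)/def2-SVP in the gas phase lies 11.2 kcal/mol above the minimum at the reactant end of the path; C3-C1 measures 1.65 Å (bond order 0.86).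

Where does the transition state lie? The transition state comes at 54% of the stretch of the path in which the bonds change. The bond to read at that point is again C3-C1. 54% of the way along the stretch of the path in which the bonds change the electronic energy at B3LYP-D3(BJ)/def2-SVP in the gas phase lies 25.9 kcal/mol above the minimum at the reactant end of the path; C3-C1 measures 2.11 Å (bond order 0.43). From the point at 54% of that stretch the energy has 22.4 kcal/mol yet to fall to the minimum at the product end of the path. The calculation finds a reaction energy of 3.5 kcal/mol at B3LYP-D3(BJ)/def2-SVP in the gas phase, in electronic energy, between the minima at the two ends of the path.

How high is the barrier? The calculation gives a barrier of 25.9 kcal/mol at B3LYP-D3(BJ)/def2-SVP in the gas phase, in electronic energy, above the minimum at the reactant end of the path, alongside a barrier of 28.4 kcal/mol at ωB97M-V/def2-TZVP//B3LYP-D3(BJ)/def2-SVP in the gas phase, in electronic energy, above the minimum at the reactant end of the path.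

How far has the bond change come at the transition state? Judged by how far the bond change has come at the transition state, 56% (under 40% early, over 60% late), the transition state is central; the per cent of the stretch says where it lies on the way, which is another measure.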